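`N#CC/[CH:6]=[S+:4]/[O-:8].C[C:5]#[C:1]c1ccoc1>>C[C:5]1=[C:1](c2ccoc2)[O:8][S:4][C@H:6]1CC#N`

`C/[CH:6]=[S+:4]/[O-:8].C[C:5]#[C:1]c1ccoc1>>C[C@H:6]1[S:4][O:8][C:1](c2ccoc2)=[C:5]1C`

The two reactions drawn here belong to one class: read from left to right, each is a 1,3-dipolar cycloaddition of a sulfine (a thiocarbonyl oxide) to an alkyne.

The one thing that differs between the two reactions is the group on C6: the cyanomethyl member carries a cyanomethyl group there, a methylene bearing a cyano group, and the methyl member carries a methyl group. C6 is itself a reacting atom, one that gains a bond, and the changed group sits directly on it. C6 also carries one hydrogen and is double-bonded to S4, and S4 bears O8, with a formal positive charge on S4 and a formal negative charge on O8. The alkyne partner is identical in both members: C1 and C5 are joined by a triple bond, C5 carries a methyl group, and C1 carries a furan ring, bonded through a ring carbon that does not touch the furan oxygen. Two bonds form, C6-C5 and O8-C1. C6-S4 drops to a single bond, and C5-C1 goes from triple to double. Each product is a neutral ring of five atoms, running C6, S4, O8, C1, C5, and in it C6 is a ring carbon bearing hydrogen and the group that varies.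

Either member's barrier starts from the separated molecules; both levels use one set of geometries, optimised at B3LYP-D3(BJ)/def2-SVP; gaps of 1.0 kcal/mol or less are left uncalled; all barriers here are electronic energies in the gas phase.

For the cyanomethyl member the barrier at B3LYP-D3(BJ)/def2-SVP is 12.2 kcal/mol, for the methyl member it is 12.8 kcal/mol; at 0.6 kcal/mol apart the two are too close to call.

The cyanomethyl member comes to a barrier of 18.8 kcal/mol at B3LYP-D3(BJ)/def2-TZVP, the methyl member to one of 20.1 kcal/mol; the gap is 1.3 kcal/mol, and the lower barrier is the cyanomethyl member's.

Going from B3LYP-D3(BJ)/def2-SVP to B3LYP-D3(BJ)/def2-TZVP, the barrier of the cyanomethyl member moves by +6.6 kcal/mol, that of the methyl member by +7.3 kcal/mol; the gap, the methyl member's barrier less the cyanomethyl member's, goes from +0.6 kcal/mol to +1.3 kcal/mol: a move of 0.7 kcal/mol.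

For the 562 pairs counted in this class, which 457 reactions make up, a barrier's move has a median size of 8.1 kcal/mol, a gap's move one of 0.6 kcal/mol, and eight of ten gaps move by no more than 1.0 kcal/mol; the order that is called at B3LYP-D3(BJ)/def2-SVP, in 276 pairs, stands at B3LYP-D3(BJ)/def2-TZVP in 217, is turned round in none and is too close to call in 59; this pair is one of those counted.

With a further pair of the class in view, the estimate of the gap at B3LYP-D3(BJ)/def2-TZVP is the gap at B3LYP-D3(BJ)/def2-SVP, to within 1.0 kcal/mol in eight cases of ten; against a gap's 0.6 kcal/mol, a barrier's own median move is 8.1 kcal/mol: twice as much or more; none of these numbers says how accurate either level is.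

This pair's own move of the gap, 0.7 kcal/mol, lies within the 1.0 kcal/mol that covers eight cases of ten; and an order that cannot be called at B3LYP-D3(BJ)/def2-SVP is called at B3LYP-D3(BJ)/def2-TZVP: the lower barrier is the cyanomethyl member's.

How often such an estimate holds was counted on some computed cases of the class; for further cases it may hold less often.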